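Notes to self, reading the structures as drawn. On the trifluoromethyl partner, `[CH2:1]=[C:6](C)C(F)(F)F`, the reacting atoms are the two ends of a carbon-carbon double bond, C6 and C1. C6 carries both substituents, a methyl group and a trifluoromethyl group. C1 is a methylene end with two hydrogens and nothing else. The other partner, `[CH:2]#[N+:8][CH2-:9]`, is a chain of three heavy atoms with N8 in the middle. C2, at one end, carries a single hydrogen and has a triple bond to N8. C9, at the other end, is a methylene carbon with the formal negative charge, and N8 holds the formal positive charge. This chain has hydrogens as its only substituents.

The whole change, with labels: `[CH:2]#[N+:8][CH2-:9].C[C:6](C(F)(F)F)=[CH2:1]>>C[C@:6]1(C(F)(F)F)[CH:2]=[N:8][CH2:9][CH2:1]1`.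

C2-C6 forms and C9-C1 forms, so each end of the chain gets tied to one end of the double bond. Note the pairing: the chain end that carries one hydrogen joins the carbon with the two substituents, and the two methylene carbons join each other. C6-C1 drops to a single bond. No bond breaks as drawn, and every atom of both partners ends up in the one product.

The product is `C[C@:6]1(C(F)(F)F)[CH:2]=[N:8][CH2:9][CH2:1]1`, a neutral five-membered ring with four carbons and one nitrogen. Going round it: C6, C2, N8, C9, C1, and back to C6. C6 is now a ring carbon with four carbon neighbours, still holding the methyl and trifluoromethyl groups, and it is drawn as a stereocentre with a defined configuration. C2 keeps its hydrogen and stands joined to N8 by a double bond, right beside C6. N8 carries no hydrogen and no formal charge. C9 and C1 are adjacent methylene carbons in the ring, closing the way from N8 back to C6.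

For this reaction's class there is a card, counted over 36 reactions that we computed ourselves; as drawn, each is a 1,3-dipolar cycloaddition of a nitrile ylide to an alkene, and each has a path that joins its two ends; all of them are computed here along the path that bonds the substituted carbon of the alkene to the nitrile carbon of the dipole, and pair a nitrile ylide with a 1,1-disubstituted alkene or a monosubstituted alkene. At ωB97M-V/def2-TZVP//B3LYP-D3(BJ)/def2-SVP in the gas phase, all energies are electronic; a barrier counts from the separated molecules. On the card the middle eight tenths of the barriers run from 0.2 kcal/mol to 10.2 kcal/mol, around a median of 4.7 kcal/mol. With each member left out in turn, the median of the others misses its barrier by 3.7 kcal/mol on the mean and comes within two kcal/mol for 22% of them. This reaction's own estimate, made without it, is 4.6 kcal/mol. Calculated, the barrier is 5.2 kcal/mol. Among the card's barriers this one lies inside the span that holds eight of ten. The estimate came out 0.6 kcal/mol too low, a miss smaller than the card's mean error of 3.7 kcal/mol. At the saddle point, C2-C6: between 2.39 Å and 2.56 Å in eight of ten of the card's reactions, 2.48 Å by the card's estimate, 2.44 Å in the calculation; C9-C1: between 2.36 Å and 2.51 Å in eight of ten of the card's reactions, 2.44 Å by the card's estimate, 2.48 Å in the calculation. By how far its bonds have changed, this is an early transition state.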